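`C[C:9]1(C)[CH:1]=[C:6](C#N)[CH:7]=[CH:8][S:2]1`

Two methyl groups sit on C9, a cyano group sits on C6, and the reaction as drawn is `C[C:9]1(C)[CH:1]=[C:6](C#N)[CH:7]=[CH:8][S:2]1>>C[C:9](C)=[CH:1]/[C:6](C#N)=[CH:7]\[CH:8]=[S:2]`.

As drawn, from left to right, this step is a six-electron ring opening of a 2H-thiopyran, in which the bond from sulfur to the saturated ring carbon breaks, to an open-chain thiocarbonyl compound with a cis middle double bond.

What does each side hold? The reactant is a six-membered ring of one sulfur atom and five carbon atoms, with its double bonds drawn at C1-C6 and C7-C8. The product is an open chain of those same six ring atoms, with S2 at one end and C9 at the other.

Which bond is gone, and which are new? S2-C9 breaks, and the ring is open at that point. No bond forms between atoms that were unconnected in the reactant. The new double bonds lie between atoms already joined: S2-C8 rises to a double bond, C9-C1 rises to a double bond, and C6-C7 rises to a double bond. In the opposite sense, C1-C6 drops to a single bond and C7-C8 drops to a single bond.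

What else sits at the reacting atoms? C9 bears no hydrogen, and S2 carries no substituent. C1, C7 and C8 each carry one hydrogen atom. Along the ring, C6 lies two bonds from C9 and three bonds from S2.

Throughout this class one molecule becomes another; both reaction energies are taken between the reactant and the product, each at its lowest located minimum, the reactant side's energy being taken off the product side's; the geometries, the harmonic frequencies and the energies all come from one level, B3LYP-D3(BJ)/def2-SVP in the gas phase; free energies are for ideal gases at 298.15 K, each species at 1 atm. This step's reaction energy: 16.1 kcal/mol in electronic energy, 13.4 kcal/mol in free energy; the correction is -2.7 kcal/mol. The correction splits into -0.3 kcal/mol from zero-point energy and thermal enthalpy and -2.4 kcal/mol from the entropy term.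

Taking every class together, over 14,077 computed steps in which one molecule becomes another, none larger than 26 non-hydrogen atoms, the corrections centre on a median of 0.0 kcal/mol, with four in five between -1.7 kcal/mol and +2.8 kcal/mol; a step of an unknown class can go by its electronic reaction energy alone, give or take 2.8 kcal/mol.

In this class by itself 290 steps are counted: a median correction of -2.8 kcal/mol, with four in five from -3.5 kcal/mol to -2.0 kcal/mol; this step's own correction lies inside that range.

The reaction energy in free energy of a further step of this class is estimated by its electronic reaction energy less 2.8 kcal/mol, the margin being 0.8 kcal/mol (how far that range reaches from its median); it is the correction's spread that the margin measures: how accurate the reaction energy is at this level is another matter.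

On this step the coarser rule adds nothing: 16.1 kcal/mol against 13.4 kcal/mol computed, 2.7 kcal/mol apart, inside the coarser rule's margin of 2.8 kcal/mol. The class's rule yields 16.1 kcal/mol less 2.8 kcal/mol, that is 13.3 kcal/mol, and leaves 0.1 kcal/mol to the computed 13.4 kcal/mol: inside the class's margin of 0.8 kcal/mol; here the class's rule comes nearer.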